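`FC(F)(F)c1ccc([N:9]=[N+:5]=[N-:2])cc1.C/[CH:6]=[CH:1]/C>>C[C@H:6]1[N:9](c2ccc(C(F)(F)F)cc2)[N:5]=[N:2][C@@H:1]1C`

`FC(F)(F)c1ccc([N:9]=[N+:5]=[N-:2])cc1.C/[CH:6]=[CH:1]/[N+](=O)[O-]>>C[C@H:6]1[N:9](c2ccc(C(F)(F)F)cc2)[N:5]=[N:2][C@@H:1]1[N+](=O)[O-]`

Taken from left to right as drawn, each of the two reactions is a 1,3-dipolar cycloaddition of an azide to an alkene.

The single change between the two drawings is the group on C1: the methyl member carries a methyl group there, the nitro member a nitro group. On the left-hand side of each reaction stand two molecules. One is the aryl azide common to both members, a benzene ring bearing the azide chain N9, N5, N2 through N9 and a trifluoromethyl group para to that chain. The other is an alkene, with a trans double bond between C6 and C1, a methyl group on C6 and the varied group on C1. On the right-hand side of each reaction stands one molecule, a five-membered ring of N9, N5, N2, C1 and C6, with the aryl group on N9. The right-hand side has two bonds that the left-hand side lacks: N9-C6 forms, and N2-C1 forms. The double bond C6-C1 drops to a single bond, and N9-N5 drops to a single bond. The varied group is attached directly to C1, an atom whose bonds change: on the left-hand side it is a substituent of the double bond, and on the right-hand side a substituent of the ring carbon bonded to N2 and C6.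

One definition serves both members: right-hand side less left-hand side, taken between the separate, relaxed molecules of the two sides; a difference of 1.0 kcal/mol or less is too close to call; above that, the lower reaction energy is the more negative or less positive one; the reaction energies compared are electronic ones, from the single level B3LYP-D3(BJ)/def2-SVP; reactants and products keep their gas-phase structures, and the solvent model is applied to these in a single-point calculation.

The methyl member's reaction energy in the gas phase amounts to -29.8 kcal/mol, the nitro member's to -24.6 kcal/mol; the two differ by 5.2 kcal/mol, with the methyl member the lower.

The methyl member has a reaction energy of -30.9 kcal/mol in a conductor-like polarizable continuum model of toluene, the nitro member one of -24.9 kcal/mol; the difference comes to 6.0 kcal/mol, and the lower value belongs to the methyl member.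

The difference, the nitro member's reaction energy less the methyl member's, is what a formal exchange would cost or give: the nitro member's reaction forwards together with the methyl member's backwards.

The shifts from the gas phase to the conductor-like model of toluene are -1.1 kcal/mol (the methyl member) and -0.3 kcal/mol (the nitro member); with its sign, the difference is +5.2 kcal/mol before and +6.0 kcal/mol after the change, 0.8 kcal/mol apart.

For 837 counted pairs from 758 reactions of the class, this change of medium shifts a reaction energy by 0.5 kcal/mol and the difference within a pair by 0.3 kcal/mol, median sizes; in eight pairs out of ten the difference changes by at most 0.7 kcal/mol; ranking is possible in the gas phase for 574 pairs: in the conductor-like model of toluene the ranking comes out the same in 541, opposite in none, too close to call in 33; this pair is one of the pairs counted for the class.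

In the case of one more pair from this class, take the difference in the conductor-like model of toluene to be its value in the gas phase: within 0.7 kcal/mol of that value eight times out of ten; the lower member stays the lower in 541 of 574 pairs that can be ranked; one reaction energy alone shifts by 0.5 kcal/mol in the median, more than the 0.3 kcal/mol of a difference but short of double; the counts compare one setting with the other and give no verdict on the continuum model.

In this pair the difference changes by 0.8 kcal/mol, outside the rule's 0.7 kcal/mol; in the gas phase as in the conductor-like model of toluene, the lower reaction energy belongs to the methyl member.

How often such an estimate holds was counted on some computed cases of the class; for further cases it may hold less often.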